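The bonds to be made and broken can be read from `Fc1c(F)c(F)c(C[S:2][O:1][CH2:8][C:9]#[CH:5])c(F)c1F>>Fc1c(F)c(F)c(C[S@@:2]([CH:5]=[C:9]=[CH2:8])=[O:1])c(F)c1F`: C5-S2 forms and C8-O1 breaks. As drawn, from left to right, this step is a [2,3]-sigmatropic rearrangement of a propargylic sulfenate to an allenyl sulfoxide.

What is the starting molecule? Its chain runs from a pentafluorophenyl ring through an unlabelled methylene carbon to S2, and from there to O1, C8, C9 and C5. S2 carries two single bonds, one to that methylene carbon and one to O1. O1 links S2 to C8. C8 is a second methylene carbon, C9 bears no hydrogen, and C5 is the terminal alkyne carbon with one hydrogen. C9 and C5 share the triple bond.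

Which parts of the molecule stay as they are? The unlabelled methylene carbon remains on S2. The six-membered ring carries five fluorine atoms, and none of its bonds changes.

What happens to the bonds between the labelled atoms that neither form nor break? Three bonds change their order. O1-S2 rises to a double bond. C9-C8 rises to a double bond. C5-C9 drops from a triple to a double bond.

What shape do the reacting atoms take at the saddle point? There S2, O1, C8, C9 and C5 form a ring of five atoms.

What is new in the product? S2 now bears a doubly bonded oxygen and a bond to C5, and it is drawn with a defined configuration. C5, C9 and C8 make up an allene with a methylene end at C8.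

Geometries from B3LYP-D3(BJ)/def2-SVP; on them electronic energies in the gas phase, barriers from the reactant at its lowest located minimum. 25.3 kcal/mol at M06-2X/def2-TZVP, 23.6 kcal/mol at ωB97M-V/def2-TZVP: this step's barrier moves by -1.7 kcal/mol between the two. Eight of ten of the 42 steps of its class computed alike show a move between -2.4 kcal/mol and -1.3 kcal/mol, with a median of -1.7 kcal/mol: this step lies inside that span. A next step of this class computed alike: its barrier at M06-2X/def2-TZVP plus the class's median, give or take 0.7 kcal/mol, is what to expect at ωB97M-V/def2-TZVP: it held in eight of ten or more of these steps. For this step too the sum came within the allowance: 23.6 kcal/mol, 0.0 kcal/mol from its barrier at ωB97M-V/def2-TZVP; with nothing added the two barriers lie 1.7 kcal/mol apart; this step is itself among the 42 steps counted.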